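Which ways can the diene and the aldehyde close a ring here, and what differs between those ways?

Let's begin with what stays the same. Every path starts from the same two molecules, the diene `C/[CH:2]=[CH:6]/[CH:8]=[CH2:3]` and the aldehyde `C1CC1[CH:4]=[O:7]`. In the diene, C2 carries the methyl group and C3 is the bare methylene end, with C6 and C8 between them. In the aldehyde, C4 carries the cyclopropyl ring and O7 is the carbonyl oxygen.

Now the fork. The two ends of the diene have to be paired with the two atoms of the carbonyl group, and there are two ways to do that. On the ortho paths, C2-C4 forms and C3-O7 forms, which puts the two substituted carbons next to each other in the ring. On the meta paths, C3-C4 forms and C2-O7 forms, and the oxygen ends up between the two substituted carbons. Whichever pairing applies, C6-C8 rises to a double bond, while C2-C6, C3-C8 and C4-O7 each drop to a single bond.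

Each pairing also comes in an exo and an endo form, and these two forms give stereoisomers. That makes four paths, with four products: exo ortho gives `C[C@H]1C=CCO[C@@H]1C1CC1`, endo meta gives `C[C@H]1C=CC[C@@H](C2CC2)O1`, exo meta gives `C[C@H]1C=CC[C@H](C2CC2)O1`, and endo ortho gives `C[C@@H]1C=CCO[C@@H]1C1CC1`.

That leaves three open questions. How far have the new bonds come at each transition state? How high is each barrier? And what goes along with the barrier?

We need one definition before we look at the transition states: by bond order is meant the Wiberg bond order in the IAO basis, by charge the IAO charge, at B3LYP-D3(BJ)/def2-SVP. At each of the four, the reacting atoms form a ring of six atoms. How far along are the two new bonds? The two forming bonds have made 44% of their change in bond order on average at the transition state of the exo ortho path, and the two forming bonds have made 42% of their change in bond order on average at the transition state of the endo meta path. For the other two, the two forming bonds have made 42% of their change in bond order on average at the transition state of the exo meta path, and the two forming bonds have made 44% of their change in bond order on average at the transition state of the endo ortho path. In terms of position along the path, the transition state is central in all four paths.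

For the heights we need one convention as well: unless something else is named, an energy here is an electronic energy at ωB97M-V/def2-TZVP on geometries from B3LYP-D3(BJ)/def2-SVP in the gas phase, and a barrier is counted from the separated molecules. How high is each barrier, then? In rising order of the barrier in electronic energy above the separated molecules at ωB97M-V/def2-TZVP//B3LYP-D3(BJ)/def2-SVP in the gas phase: the endo meta path, 25.7 kcal/mol; the exo meta path, 26.8 kcal/mol; the endo ortho path, 28.3 kcal/mol; the exo ortho path, 29.9 kcal/mol.

Look now at the two meta paths, which share their bonds and differ only in their shape name. Here the endo meta path is favoured over the exo meta path, of the paths computed. In numbers, the barrier in electronic energy above the separated molecules at ωB97M-V/def2-TZVP//B3LYP-D3(BJ)/def2-SVP in the gas phase of the endo meta path lies 1.1 kcal/mol below that of the exo meta path. Next, keep the shape endo and swap the pairing: the barrier in electronic energy above the separated molecules at ωB97M-V/def2-TZVP//B3LYP-D3(BJ)/def2-SVP in the gas phase of the endo meta path lies 2.6 kcal/mol below that of the endo ortho path. Finally, change both the pairing and the shape: the barrier in electronic energy above the separated molecules at ωB97M-V/def2-TZVP//B3LYP-D3(BJ)/def2-SVP in the gas phase of the exo ortho path lies 4.2 kcal/mol above that of the endo meta path.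

What sets the transition states apart? One thing to ask is how evenly the two new bonds develop on each path. In rising order of the synchronicity at the transition state: the endo meta path, 0.84, and the exo meta path, 0.85, about the same; the endo ortho path, 0.93, and the exo ortho path, 0.96, about the same.

A second thing to ask about is the charge on the two diene ends. The calculation has C2 with a charge of -0.14 e at the transition state of the exo ortho path and C3 with a charge of -0.12 e. Its meta counterpart has C3 with a charge of -0.29 e at the transition state of the exo meta path and C2 with a charge of 0.04 e. The endo forms show C3 with a charge of -0.29 e at the transition state of the endo meta path and C2 with a charge of 0.04 e, and then C2 with a charge of -0.13 e at the transition state of the endo ortho path and C3 with a charge of -0.12 e.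

Now the products, each a six-membered ring with one oxygen in it. In rising order of the reaction energy in electronic energy between the separate, relaxed molecules of the two sides at ωB97M-V/def2-TZVP//B3LYP-D3(BJ)/def2-SVP in the gas phase: the endo meta path, -25.5 kcal/mol; the exo meta path, -24.3 kcal/mol; the exo ortho path, -22.5 kcal/mol, and the endo ortho path, -22.2 kcal/mol, about the same.

Does the reaction energy go along with the barrier here?

Among the four paths, in every pair that differs in both, the lower barrier in electronic energy above the separated molecules at ωB97M-V/def2-TZVP//B3LYP-D3(BJ)/def2-SVP in the gas phase goes with the lower reaction energy between the separate, relaxed molecules of the two sides; in one further pair the barrier differs though the reaction energy does not.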